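What could the forecaster see? It saw the structures, the bonds that change, the level and the medium. It saw no number of the calculation. I begin where it began, with the drawing.

Here is the step: `c1(cc2c(cc1)ncn2C)-c1cc(ncc1)N[CH2:4][C@H:3](CN1CCc2ccccc2C1)[O:6][C:5](C)=[O:1]>>C[C:5]([OH:1])=[O:6].N(c1cc(ccn1)-c1cc2c(cc1)ncn2C)/[CH:4]=[CH:3]/CN1CCc2ccccc2C1`.

The reaction is a loss of acetic acid from an acetate.

I read the labels. O1 is the carbonyl oxygen of the acetate. O6 is the ester oxygen, bonded to C3. H4 sits on C4, and C4 is bonded to the nitrogen on the pyridine ring. C3 also carries a methylene arm to a ring nitrogen. One bond forms: O1-H4. Two bonds break: O6-C3 and C4-H4. In the acetic acid, C5-O1 becomes a single bond and C5-O6 turns into a double bond. In the alkene, C3-C4 rises to a double bond.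

Now to the forecaster's reasoning. It reasoned that separation of charge in the gas phase would be paid for in full. It expected some positive charge at C3. The forecaster judged that a secondary carbon would help there. It thought the aminomethyl arm and the nitrogen on C4 would disfavour that charge by withdrawing electron density. It expected the lone pair of that nitrogen to donate into the developing double bond. The pyridine ring should reduce this donation without removing it. The forecaster concluded that these effects would roughly cancel. The barrier should then lie close to that of an ordinary secondary acetate.

Then H4. The forecaster reasoned that the carbonyl oxygen would be a strong base once the acetate had gained charge. It expected the proton transfer to be well advanced. It expected the two bonds to H4 to be nearly equal in length.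

Now the height.

Gas-phase electronic energy is meant, measured from the starting minimum.

The origin of both geometries and energies is the neural network potential OrbMol v2. The potential approximates ωB97M-V/def2-TZVPD. Each electronic energy holds a correction from a small network taught on similar steps at the potential's target DFT level.

The calculation comes out with a barrier of 48.8 kcal/mol. The blind forecast of 46.0 kcal/mol for the barrier lay 2.8 kcal/mol too low. The step as a whole carries a 9.4 kcal/mol reaction energy from start to end of the path, where the products stay together as one complex. One starting conformer lies behind the barrier.

I turn to the geometry, and to the ester bond. The reactant has O6-C3 at 1.45 Å at the reactant end, and the saddle point has O6-C3 of length 2.11 Å at the saddle point.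

Bond orders say how far each bond has changed. GFN2-xTB yielded the Wiberg bond orders. In that picture I find O6-C3 with a bond order of 0.24 in the transition structure. The acetate carbon and the alkene carbons show C5-O1 with a bond order of 1.40, C5-O6 with a bond order of 1.51 and C3-C4 with a bond order of 1.36.

The carbon side of H4 comes now. Its saddle point carries C4-H4 with a bond order of 0.48. The reactant has C4-H4 measuring 1.09 Å at the path's start, and the saddle point has C4-H4 at 1.29 Å at the saddle point. The guess of 1.31 Å for C4-H4 proved 0.02 Å too long.

On the oxygen side I look at the product, which has O1-H4 measuring 0.98 Å at the path's product end. At the saddle point I find O1-H4 with a bond order of 0.33 at the transition state. That same picture has O1-H4 at 1.34 Å in the transition structure. The forecast of 1.32 Å for O1-H4 turned out 0.02 Å too short. Zero-point energy is not part of the electronic energies, while a hydrogen moves in this step.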